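`C[Si](C)(C)C/[C:4](=[CH:6]/[CH:9]=[CH2:7])[CH:2]=[CH2:3]`

Let us start at the board with one position, C4, and the six groups tried on it: (trimethylsilyl)methyl, dimethoxymethyl, bromo, 3-cyanophenyl, phenoxy and acetyl. The rest of the molecule is drawn alike in all six, and the atom labels carry over. We draw the reaction once, for the (trimethylsilyl)methyl member: `C[Si](C)(C)C/[C:4](=[CH:6]/[CH:9]=[CH2:7])[CH:2]=[CH2:3]>>C[Si](C)(C)C[C:4]1=[CH:2][CH2:3][CH2:7][CH:9]=[CH:6]1`.

Read it along the carbon chain. C3 is double-bonded to C2, C2 is joined to C4, C4 is double-bonded to C6, C6 is joined to C9, and C9 is double-bonded to C7. That is a chain of six carbons with three double bonds, and its two ends are C3 and C7. One new bond forms, C7-C3, and no bond breaks as drawn. The rest is a shift of the double bonds: C7-C9, C2-C3 and C6-C4 each drop to a single bond, while C4-C2 and C9-C6 each rise to a double bond. The product as drawn holds a six-membered ring with two double bonds in it.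

Where does the varied group stand? C4 is an inner atom of the chain, two bonds from C3 and three bonds from C7. The group is attached to neither end. It stays on C4 through the whole change, and in the product C4 is a ring atom with a double bond to C2.

Now we sort the groups by the atom that they put on C4. Four members put a carbon there. In the (trimethylsilyl)methyl group it is a methylene carbon that carries the silicon. In the dimethoxymethyl group it is a carbon with two oxygens. In the acetyl member, `[CH2:7]=[CH:9]/[CH:6]=[C:4](\[CH:2]=[CH2:3])C(C)=O`, it is a carbon with a double bond to oxygen and a methyl group. In the 3-cyanophenyl member, `[CH2:7]=[CH:9]/[CH:6]=[C:4](\[CH:2]=[CH2:3])c1cccc(C#N)c1`, it is a carbon of a benzene ring, and the cyano group stands elsewhere on that ring. Oxygen stands on C4 in the phenoxy member, `[CH2:7]=[CH:9]/[CH:6]=[C:4](\[CH:2]=[CH2:3])Oc1ccccc1`, and that oxygen joins C4 to a benzene ring. Bromine stands there alone in the bromo member, `C=C/C=C(/Br)C=C`.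

The questions on the board are these. How high is the climb to close C7-C3 in each member? What else changes from member to member along with it? And what does the transition state look like in each?

Unless something else is named, an energy here is an electronic energy at ωB97M-V/def2-TZVP on geometries from B3LYP-D3(BJ)/def2-SVP in the gas phase and a barrier is counted from the reactant at its lowest located minimum.

We take the reaction energy as the other quantity, and we write its six values down ahead of any barrier. Closing the ring with the silicon-bearing group on C4, the calculation gives a reaction energy for the (trimethylsilyl)methyl member of -20.2 kcal/mol in electronic energy between the reactant and the product, each at its lowest located minimum at ωB97M-V/def2-TZVP//B3LYP-D3(BJ)/def2-SVP in the gas phase. The dimethoxymethyl group comes with a reaction energy for the dimethoxymethyl member of -22.9 kcal/mol in electronic energy between the reactant and the product, each at its lowest located minimum at ωB97M-V/def2-TZVP//B3LYP-D3(BJ)/def2-SVP in the gas phase. With bromine directly on C4 we have a reaction energy for the bromo member of -20.2 kcal/mol in electronic energy between the reactant and the product, each at its lowest located minimum at ωB97M-V/def2-TZVP//B3LYP-D3(BJ)/def2-SVP in the gas phase. The benzene ring with its cyano group brings a reaction energy for the 3-cyanophenyl member of -21.0 kcal/mol in electronic energy between the reactant and the product, each at its lowest located minimum at ωB97M-V/def2-TZVP//B3LYP-D3(BJ)/def2-SVP in the gas phase. Through its oxygen, the phenoxy group comes with a reaction energy for the phenoxy member of -19.7 kcal/mol in electronic energy between the reactant and the product, each at its lowest located minimum at ωB97M-V/def2-TZVP//B3LYP-D3(BJ)/def2-SVP in the gas phase. The last value on the board is a reaction energy for the acetyl member of -24.9 kcal/mol in electronic energy between the reactant and the product, each at its lowest located minimum at ωB97M-V/def2-TZVP//B3LYP-D3(BJ)/def2-SVP in the gas phase.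

Now we bring in the barrier. Across the series the barrier in electronic energy above the reactant at its lowest located minimum at ωB97M-V/def2-TZVP//B3LYP-D3(BJ)/def2-SVP in the gas phase goes up as the reaction energy in electronic energy between the reactant and the product, each at its lowest located minimum at ωB97M-V/def2-TZVP//B3LYP-D3(BJ)/def2-SVP in the gas phase goes up. On the board, a line through the 6 members gives the barrier in electronic energy above the reactant at its lowest located minimum at ωB97M-V/def2-TZVP//B3LYP-D3(BJ)/def2-SVP in the gas phase a slope of 0.7 kcal/mol per kcal/mol against the reaction energy in electronic energy between the reactant and the product, each at its lowest located minimum at ωB97M-V/def2-TZVP//B3LYP-D3(BJ)/def2-SVP in the gas phase, with r squared 0.96 and a scatter of 0.3 kcal/mol.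

How does such a line do on a member left out of it? We take the acetyl member off the board and draw the line through the other five. A line against the reaction energy in electronic energy between the reactant and the product, each at its lowest located minimum at ωB97M-V/def2-TZVP//B3LYP-D3(BJ)/def2-SVP in the gas phase that was fitted without the acetyl member puts the barrier in electronic energy above the reactant at its lowest located minimum at ωB97M-V/def2-TZVP//B3LYP-D3(BJ)/def2-SVP in the gas phase of that member at 27.4 kcal/mol, which came out 1.2 kcal/mol too high.

Now the barriers themselves, two members at a time. The barrier in electronic energy above the reactant at its lowest located minimum at ωB97M-V/def2-TZVP//B3LYP-D3(BJ)/def2-SVP in the gas phase for the (trimethylsilyl)methyl member, 29.9 kcal/mol, is higher than that for the dimethoxymethyl member, 28.5 kcal/mol. The next pair on the board gives this: the barrier in electronic energy above the reactant at its lowest located minimum at ωB97M-V/def2-TZVP//B3LYP-D3(BJ)/def2-SVP in the gas phase for the bromo member, 29.8 kcal/mol, and that for the 3-cyanophenyl member, 29.2 kcal/mol, are about the same. For the remaining two, the barrier in electronic energy above the reactant at its lowest located minimum at ωB97M-V/def2-TZVP//B3LYP-D3(BJ)/def2-SVP in the gas phase for the acetyl member, 26.2 kcal/mol, is lower than that for the phenoxy member, 30.2 kcal/mol. All six together span a range of 4.0 kcal/mol between the lowest and the highest value of the barrier in electronic energy above the reactant at its lowest located minimum at ωB97M-V/def2-TZVP//B3LYP-D3(BJ)/def2-SVP in the gas phase in the series.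

Does the reaction energy go along with the barrier here?

Among the six members, in every pair that differs in both, the lower barrier in electronic energy above the reactant at its lowest located minimum at ωB97M-V/def2-TZVP//B3LYP-D3(BJ)/def2-SVP in the gas phase goes with the lower reaction energy between the reactant and the product, each at its lowest located minimum.

Now the new bond at the saddle point. The bond orders are of Wiberg's kind, in the IAO basis, at B3LYP-D3(BJ)/def2-SVP. Where on the path does the saddle point lie? The transition state is central in all six members. How far apart do C3 and C7 stand there? Three of the members have a C7-C3 distance of 2.26 Å at the transition state of the (trimethylsilyl)methyl member, a C7-C3 distance of 2.28 Å at the transition state of the dimethoxymethyl member and a C7-C3 distance of 2.27 Å at the transition state of the bromo member. The other three have a C7-C3 distance of 2.26 Å at the transition state of the 3-cyanophenyl member, a C7-C3 distance of 2.26 Å at the transition state of the phenoxy member and a C7-C3 distance of 2.27 Å at the transition state of the acetyl member. How far has the new bond come in bond order? C7-C3 has made 41% of its change in bond order. Beside it, C7-C3 has made 42% of its change in bond order at the transition state of the phenoxy member.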